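The reactant `C[C:5](C)=[N:3]/[C:9](N)=[C:4](\C)O` is an open chain of four reacting atoms, C5, N3, C9 and C4. C5 carries two methyl groups and is drawn with a double bond to N3. N3 is joined by a single bond to C9, which bears an amino group. C9 is drawn with a double bond to C4, and C4 bears a methyl group and a hydroxyl group. The product `C[C:5]1(C)[N:3]=[C:9](N)[C:4]1(C)O` is a single molecule with a ring of four atoms. Setting the two drawings side by side gives the list of changes. C4-C5 forms as the one new bond. C5-N3 drops to a single bond, C9-C4 drops to a single bond, and C9-N3 rises to a double bond. No bond breaks outright, so two double bonds of the chain are exchanged for one double bond and one ring bond.

What would such a ring closure cost? The forecaster reasoned that the open chain is conjugated and that the amino and hydroxyl groups stabilise it further. It reasoned that this stabilisation would be given up on closure, and that the small ring with its double bond would bring a penalty of its own. The forecaster argued that the two terminal carbons would have to twist while they approach, and that both would be pyramidal at the saddle point. From these reasons a costly closure was expected. For the geometry, the forecaster thought that the twisting of the termini should keep the new bond long at the saddle point, and that the substituents on both carbons would keep them apart somewhat further.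

The picture at the saddle point comes next, where the reacting atoms form a ring of four. The calculation gives C4-C5 measuring 2.23 Å at the transition state. On this distance: the forecast of 2.15 Å for C4-C5 is 0.08 Å shorter than the calculated value and counts as a hit. For what follows, bond orders are Wiberg bond orders in the IAO basis and charges are IAO charges, at B3LYP-D3(BJ)/def2-SVP on the data set's geometries. The calculation finds C4-C5 with a bond order of 0.42 at the transition state, and C4-C5 stands at 44% of its change in bond order. Around the rest of the ring it gives C5-N3 with a bond order of 1.30, C9-N3 with a bond order of 1.45 and C9-C4 with a bond order of 1.21. On the position of the saddle point between the two sides: the transition state is central.

Now the energies can be asked for, and energies are given in electronic energy at B3LYP-D3/TZVP in the gas phase, unless something else is named, and a barrier is counted from the reactant as the data set optimised it on its own. The RGD1 data set reports no path followed from this saddle point at a DFT level; it assigned the saddle point to this reaction with a trained classifier; the energies, at B3LYP-D3/TZVP, are the set's own, and the bond orders and charges are ours, at B3LYP-D3(BJ)/def2-SVP on the set's geometries. The calculation gives a barrier of 29.9 kcal/mol in electronic energy at B3LYP-D3/TZVP in the gas phase (above the reactant as the data set optimised it on its own). On the height of the barrier: the blind forecast of 39.0 kcal/mol for the barrier in electronic energy at B3LYP-D3/TZVP in the gas phase (above the reactant as the data set optimised it on its own) lies 9.1 kcal/mol over the calculated value. How do the two sides compare? The calculation gives a reaction energy in electronic energy at B3LYP-D3/TZVP in the gas phase (between the molecules of the two sides, each as the data set optimised it on its own) that comes to 0.5 kcal/mol. For the ring opening, the calculation gives a reverse barrier of 29.4 kcal/mol in electronic energy at B3LYP-D3/TZVP in the gas phase (above the product as the data set optimised it on its own).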